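What sits on the reacting atoms in `O=[N+]([O-])c1cccc([N:3]=[N+:8]=[N-:6])c1.C1C[CH:4]=[CH:2]1>>O=[N+]([O-])c1cccc([N:3]2[N:8]=[N:6][C@@H:4]3CC[C@H:2]23)c1`? N3 carries a benzene ring, and that ring bears a nitro group meta to N3. N8 stands in the middle of the azide chain, and N6 at its free end carries no group at all. Now turn to the other partner, a ring of four carbons. C2 and C4 share its double bond, each holds one hydrogen, and each sits next to a methylene group. You can see what must change. N3-C2 forms and N6-C4 forms, so a new ring of five atoms closes onto the four-membered one. C2-C4 drops to a single bond. N3-N8 drops to a single bond as well. The step drawn here, read from left to right, is a 1,3-dipolar cycloaddition of an azide to an alkene.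

What would you expect from the structures alone? The forecaster reasoned that the nitro group should lower the acceptor orbital of the azide. It expected the alkene to donate into that orbital, and it expected the step to go somewhat faster for that reason. The forecaster thought that carbons already bent in a small ring should cost less distortion. It concluded that the barrier should be on the low side. For the energy of the step, the forecaster argued that two new single bonds should outweigh the two pi bonds lost. It also expected the four-membered ring to give back energy as its carbons became saturated.

So how high is the climb? The setting, unless another is named: electronic energy, ωB97M-V/def2-TZVP//B3LYP-D3(BJ)/def2-SVP, the gas phase, with a barrier measured from the separated molecules. The calculation gives a 17.6 kcal/mol barrier at ωB97M-V/def2-TZVP//B3LYP-D3(BJ)/def2-SVP in the gas phase, in electronic energy, above the separated molecules. The blind forecast of 14.0 kcal/mol for the barrier in electronic energy above the separated molecules at ωB97M-V/def2-TZVP//B3LYP-D3(BJ)/def2-SVP in the gas phase turned out 3.6 kcal/mol too low. Next in line comes an 18.6 kcal/mol barrier at ωB97M-V/def2-TZVP//B3LYP-D3(BJ)/def2-SVP in the gas phase, in electronic energy with zero-point energy, above the separated molecules. Then you reach an 18.1 kcal/mol barrier at ωB97M-V/def2-TZVP//B3LYP-D3(BJ)/def2-SVP in the gas phase, in enthalpy, above the separated molecules.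

The free energy of activation is the difference in free energy between the saddle point and the separated molecules. Moving to that quantity, you meet a 30.1 kcal/mol barrier at ωB97M-V/def2-TZVP//B3LYP-D3(BJ)/def2-SVP in the gas phase, in free energy (harmonic, 1 atm), above the separated molecules. Treat the low modes apart and you read a 31.2 kcal/mol barrier at ωB97M-V/def2-TZVP//B3LYP-D3(BJ)/def2-SVP in the gas phase, in free energy (low modes after Grimme, 1 atm), above the separated molecules. Change the standard state and you arrive at a 28.2 kcal/mol barrier at ωB97M-V/def2-TZVP//B3LYP-D3(BJ)/def2-SVP in the gas phase, in free energy (harmonic, 1 M), above the separated molecules. Do both and you land on a 29.4 kcal/mol barrier at ωB97M-V/def2-TZVP//B3LYP-D3(BJ)/def2-SVP in the gas phase, in free energy (low modes after Grimme, 1 M), above the separated molecules.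

What about the level of theory? Keep the geometries and swap only the level. On the geometries optimised at B3LYP-D3(BJ)/def2-SVP, the saddle point's and those of the minima on both sides, the barrier in electronic energy above the separated molecules in the gas phase comes to 11.5 kcal/mol at B3LYP-D3(BJ)/def2-SVP, 16.7 kcal/mol at M06-2X/6-311+G(d,p), 15.3 kcal/mol at M06-2X/6-31G(d), 14.4 kcal/mol at PBE0-D3(BJ)/def2-TZVP and 17.6 kcal/mol at ωB97M-V/def2-TZVP. How far does each sit from the geometry's own level? Set against B3LYP-D3(BJ)/def2-SVP, PBE0-D3(BJ)/def2-TZVP//B3LYP-D3(BJ)/def2-SVP raises the barrier, counted from the separated molecules, by 2.9 kcal/mol; both barriers are in electronic energy in the gas phase. Next, set against B3LYP-D3(BJ)/def2-SVP, M06-2X/6-31G(d)//B3LYP-D3(BJ)/def2-SVP raises the barrier, counted from the separated molecules, by 3.8 kcal/mol; both barriers are in electronic energy in the gas phase. Finally, set against B3LYP-D3(BJ)/def2-SVP, M06-2X/6-311+G(d,p)//B3LYP-D3(BJ)/def2-SVP raises the barrier, counted from the separated molecules, by 5.2 kcal/mol; both barriers are in electronic energy in the gas phase.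

Where does the step lead? The path ends with a reaction energy of -32.4 kcal/mol at ωB97M-V/def2-TZVP//B3LYP-D3(BJ)/def2-SVP in the gas phase, in electronic energy, between the minima at the two ends of the path. The same path has a reaction energy of -28.7 kcal/mol at B3LYP-D3(BJ)/def2-SVP in the gas phase, in electronic energy, between the minima at the two ends of the path. The two sides show a reaction energy of -39.0 kcal/mol at ωB97M-V/def2-TZVP//B3LYP-D3(BJ)/def2-SVP in the gas phase, in electronic energy, between the separate, relaxed molecules of the two sides. The blind forecast of -38.0 kcal/mol for the reaction energy in electronic energy between the separate, relaxed molecules of the two sides at ωB97M-V/def2-TZVP//B3LYP-D3(BJ)/def2-SVP in the gas phase turned out 1.0 kcal/mol too high, which counts as a hit.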